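Both members join a diazo compound to the same alkyne, `[CH:2]#[C:8]C(F)(F)F`: the phenyl member starts from `[N-:6]=[N+:4]=[CH:9]c1ccccc1`, the dimethylcarbamoyl member from `CN(C)C(=O)[CH:9]=[N+:4]=[N-:6]`. The group that differs stands on C9, the diazo carbon, and C9 is itself an atom that gains a bond. C9-C2 forms at the unsubstituted alkyne carbon, while N6-C8 forms at the alkyne carbon that bears the trifluoromethyl group. In the same step C9-N4 drops to a single bond and C2-C8 drops from a triple to a double bond. Both diazo compounds carry formal charges on N4 and N6, and the drawn products carry none. Each product holds a five-membered ring, `FC(F)(F)C1=C[C@@H](c2ccccc2)N=N1` for the phenyl member and `CN(C)C(=O)[C@H]1C=C(C(F)(F)F)N=N1` for the dimethylcarbamoyl member.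

The forecaster reasoned that the trifluoromethyl group would leave the alkyne electron poor, and that the dipole would supply the electrons. The forecaster expected the amide carbonyl to pull density off C9 and to lower the filled frontier orbital of the dipole, and it thought this would worsen the match with the alkyne. The forecaster expected the same carbonyl to stabilize the starting diazo compound. The forecaster judged that the phenyl ring would raise that orbital and leave less stabilization to pay back. The forecaster concluded that the phenyl member would have the lower barrier, and it thought the gap would be clear.

Unless something else is named, an energy here is an electronic energy at ωB97M-V/def2-TZVP on geometries from B3LYP-D3(BJ)/def2-SVP in the gas phase, and a barrier is counted from the separated molecules. The blind forecast that the phenyl member would have the lower barrier holds: the barrier in electronic energy above the separated molecules at ωB97M-V/def2-TZVP//B3LYP-D3(BJ)/def2-SVP in the gas phase for the phenyl member, 11.2 kcal/mol, is lower than that for the dimethylcarbamoyl member, 15.7 kcal/mol. On the size of the separation, the blind forecast of 3.5 kcal/mol for the gap by which the phenyl member would lie below the other, both barriers taken in electronic energy above the separated molecules at ωB97M-V/def2-TZVP//B3LYP-D3(BJ)/def2-SVP in the gas phase, came out 1.0 kcal/mol too small, which counts as a hit. With the group on C9 changed from phenyl to dimethylcarbamoyl, the barrier in electronic energy above the separated molecules at ωB97M-V/def2-TZVP//B3LYP-D3(BJ)/def2-SVP in the gas phase of the dimethylcarbamoyl member lies 4.5 kcal/mol above that of the phenyl member.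

The reacting atoms form a ring of five atoms at the transition state of each member, and in the transition state of the dimethylcarbamoyl member the amide carbonyl is s-trans to the C9-N4 bond. For the progress of each bond, by bond order is meant the Wiberg bond order in the IAO basis, at B3LYP-D3(BJ)/def2-SVP. C9-C2 is the new bond at the atom that carries the changed group; then comes N6-C8, on the trifluoromethyl side. The two members are about the same in the mean share of their change in bond order that the two forming bonds have made, the share of its change in bond order that C9-C2 has made, the share of its change in bond order that N6-C8 has made and the synchronicity, all at the transition state. As for the position of the saddle point along the path, the transition state is early in both members.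

At the end of the step stand the two ring products, and the reaction energy in electronic energy between the separate, relaxed molecules of the two sides at ωB97M-V/def2-TZVP//B3LYP-D3(BJ)/def2-SVP in the gas phase for the dimethylcarbamoyl member, -54.4 kcal/mol, is higher than that for the phenyl member, -57.3 kcal/mol. The method that supplied the geometries has its own pair of barriers: the barrier in electronic energy above the separated molecules at B3LYP-D3(BJ)/def2-SVP in the gas phase for the dimethylcarbamoyl member, 11.2 kcal/mol, is higher than that for the phenyl member, 8.4 kcal/mol.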